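The reactant `C/[C:6]([N:7]=[N+:5]=[N-:8])=[N:1]\c1cccc(C#N)c1` is built around one carbon, C6, which carries a methyl group, an azide group attached through N7, and a double bond to N1. N1 in turn carries a benzene ring, and that ring bears a cyano group meta to the ring carbon attached to N1. The azide group is a chain of three nitrogens, N7, N5 and N8, with a formal positive charge on the central N5 and a formal negative charge on the terminal N8. The five atoms N1, C6, N7, N5 and N8 thus form an open chain, linked in that order, and the methyl group and the benzene ring stand outside it as substituents on C6 and N1.

The reaction joins the two ends of this chain. The terminal nitrogen N8 bonds to N1, so N1-N8 forms and the chain becomes a ring. In the same step N1-C6 drops to a single bond, and C6-N7 gains double-bond character. N5 and N8 stay bonded, now as neighbours in the ring. No bond is marked as breaking, and reactant and product contain the same atoms, so one molecule turns into one isomeric molecule.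

The product `C[c:6]1[n:7][n:5][n:8][n:1]1-c1cccc(C#N)c1` is a tetrazole, a five-membered ring of four nitrogens and one carbon, and as drawn it carries no formal charges. Its ring runs C6, N7, N5, N8, N1 and back to C6. The methyl group ends up on C6, the one ring carbon. The benzene ring ends up on N1, the neighbouring ring nitrogen, with its cyano group still meta to the attachment point. N7, N5 and N8 carry no substituents.

A card of this reaction's class is counted over 31 reactions that we have computed ourselves, each with a path that joins its two ends; each is, as drawn, an azide-tetrazole ring closure; all of them start from an acetimidoyl azide. At ωB97M-V/def2-TZVP//B3LYP-D3(BJ)/def2-SVP in the gas phase, all energies are electronic; a barrier counts from the minimum at the reactant end of the path. From 13.7 kcal/mol to 15.7 kcal/mol run the middle eight tenths of the card's barriers; the median of all is 15.1 kcal/mol. Tried on its own members, each left out in turn, the median of the others misses the calculated barrier by 0.8 kcal/mol on the mean; 97% of these estimates lie within two kcal/mol. The card's estimate for this reaction, made without it, comes to 15.0 kcal/mol. The calculation gives a barrier of 15.6 kcal/mol. That lies at the upper edge of the span of the card's middle eight tenths. At 0.6 kcal/mol too low, the estimate's miss is about as large as the card's mean error of 0.8 kcal/mol. At the saddle point, for N1-N8 the card's middle eight tenths run from 2.13 Å to 2.19 Å, the card's estimate is 2.16 Å, the calculated length 2.14 Å. Judged by how far the bond changes have come, the transition state is early.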